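`C[O:5][C@@H:4](C)/[CH:3]=[C:1](/C)O`

How far does the barrier of the step drawn here differ between two kinds of calculation on one set of geometries, and what does that leave to allow for on a next step of its class? On C1 sit a hydroxyl group and a methyl group, and a double bond joins C1 to C3, which carries one hydrogen; on C4, the other neighbour of C3, sit a methyl group, one hydrogen and the methoxy oxygen O5, which makes C4 a stereocentre: `C[O:5][C@@H:4](C)/[CH:3]=[C:1](/C)O>>C[O:5][C@@:1](C)(O)/[CH:3]=[CH:4]/C`. A carbon-oxygen bond forms, a carbon-oxygen bond breaks, a carbon-carbon single bond becomes a double bond and a carbon-carbon double bond becomes a single bond: this pattern the step shares with the other members of its class, steps that start from one molecule, all from two public data sets, all recomputed alike. In the steps of one class the same bonds change and the same ones share an atom; the members have at most 10 non-hydrogen atoms. The reactant is an enol and also a methyl ether. Reactant and product are isomers, each with six carbon atoms and two oxygen atoms and with no ring as drawn. The oxygen O5 changes carbon: C4-O5 breaks and C1-O5 forms. C1-C3 drops to a single bond and C4-C3 rises to a double bond. At the saddle point C1, C3, C4 and O5 form a ring of four atoms. The product is a hemiketal: C1 now bears the methoxy group beside its hydroxyl and methyl groups and is the stereocentre of the molecule. C4 now bears one hydrogen and its methyl group, drawn trans to C1 across the new double bond. Gas phase, electronic energies, barriers from the minimum at the reactant end of the path; the geometries come from B3LYP-D3(BJ)/def2-SVP. -0.7 kcal/mol: by so much this step's barrier moves from B3LYP/def2-SVP, 57.8 kcal/mol, to B3LYP-D3(BJ)/def2-SVP, 57.1 kcal/mol. Of its class 302 steps are computed alike: for them that move has a median of -0.4 kcal/mol, and eight of ten lie between -1.1 kcal/mol and +0.2 kcal/mol: this step lies inside that span. A small median move, -0.4 kcal/mol: the allowance is what to mind; for a next step of this class computed alike, add the class's median to its barrier at B3LYP/def2-SVP and allow 0.7 kcal/mol either way for the barrier at B3LYP-D3(BJ)/def2-SVP: in the class itself that held for eight of ten or more of the steps. Two distances for this step: 0.7 kcal/mol between its barriers at B3LYP/def2-SVP and at B3LYP-D3(BJ)/def2-SVP as they stand, 0.3 kcal/mol once the median is added (57.4 kcal/mol): the latter is within the allowance. This step belongs to the 302 steps counted.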